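In `COCC[C@@:6]1([O:8]C)[N:3]=[N:7]1`, C6 has four bonds and no hydrogen: one to O8, which carries a methyl group; one to a chain of two methylene groups that ends in a second methoxy group; and one each to N3 and N7. The reaction as drawn is `COCC[C@@:6]1([O:8]C)[N:3]=[N:7]1>>COCC[C:6][O:8]C.[N:3]#[N:7]`. The step drawn here, read from left to right, is a loss of dinitrogen from a diazirine to a carbene. The ring of the reactant has three atoms, C6, N3 and N7, and N3 and N7 are joined to each other by a double bond. Neither nitrogen bears anything beyond its ring bonds. No atom in the drawing has a formal charge, on either side of the arrow. One molecule goes in and two come out. Two bonds break, C6-N3 and C6-N7, and both belong to the ring. No bond forms between atoms that were apart in the reactant, and no new ring appears. N3 and N7 leave as a separate molecule, `[N:3]#[N:7]`, in which N3-N7 is drawn as a triple bond. C6 is left in `COCC[C:6][O:8]C` with two bonds, one to O8 and one to the chain, and it still bears no hydrogen. The oxygen at the end of the chain has no label, and two methylene groups lie between it and C6. No carbon-carbon bond, no bond to hydrogen and no bond of either methyl group breaks or forms. On geometries from B3LYP-D3(BJ)/def2-SVP throughout: electronic energies in the gas phase, with barriers from the reactant at its lowest located minimum. -5.1 kcal/mol: by so much this step's barrier moves from B3LYP-D3(BJ)/def2-SVP, 29.6 kcal/mol, to B3LYP-D3(BJ)/def2-TZVP, 24.5 kcal/mol. Of its class 56 steps are computed alike: for them that move has a median of -4.4 kcal/mol, and eight of ten lie between -5.3 kcal/mol and -3.3 kcal/mol: this step lies inside that span. In eight of ten or more of these steps the class's median, added to the barrier at B3LYP-D3(BJ)/def2-SVP, gave the barrier at B3LYP-D3(BJ)/def2-TZVP to within 1.1 kcal/mol: on a next step of the class computed alike allow for that much. For this step the sum is 25.2 kcal/mol and the barrier at B3LYP-D3(BJ)/def2-TZVP 24.5 kcal/mol: 0.7 kcal/mol apart, within the allowance; without the median added the miss is 5.1 kcal/mol; this step is itself among the 56 steps counted.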